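The forecaster judged this a difficult step on first sight of the structures. The step as drawn is `C=C/C=C/[c:2]1o[cH:8][cH:1][cH:9]1.c1coc(C[CH:7]=[O:4])n1>>C=C/C=C/[C@@:2]12O[C@@H:8]([CH:1]=[CH:9]1)[C@@H:7](Cc1ncco1)[O:4]2`. The step drawn here, read from left to right, is a hetero-Diels-Alder reaction of a diene with a heterodienophile. Partner A is `C=C/C=C/[c:2]1[cH:9][cH:1][cH:8]o1`, which bears C1, C2, C8 and C9, and partner B is `[O:4]=[CH:7]Cc1ncco1`, which bears O4 and C7.

In partner A the ring oxygen joins C2 and C8, C1 and C9 complete the five-membered ring, and an unsaturated four-carbon chain stands on C2. In partner B, C7 carries O4 and a methylene group that leads to a second five-membered ring. Two bonds form, C8-C7 and C2-O4. In the drawn product C1-C9 rises to a double bond, while C8-C1, C9-C2 and C7-O4 each drop to a single bond.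

The forecaster reasoned that the five-membered ring of partner A would have to surrender its special stabilisation. The forecaster thought a carbonyl group weak in this role without acid activation. It concluded that the barrier should stand above that of an ordinary all-carbon cycloaddition. The forecaster argued that a reaction close to thermoneutral would push the transition state toward a developed geometry. It concluded that the saddle point would be central. The forecaster reasoned that the electron-rich carbon C8 would attack the electrophilic carbonyl carbon C7. It expected C8-C7 to be the more advanced bond, so a longer C2-O4 distance should result.

How high is the barrier? Energies are given in electronic energy at ωB97M-V/def2-TZVP//B3LYP-D3(BJ)/def2-SVP in the gas phase and a barrier is counted from the separated molecules, unless something else is named. The calculation gives a 20.8 kcal/mol barrier at ωB97M-V/def2-TZVP//B3LYP-D3(BJ)/def2-SVP in the gas phase, in electronic energy, above the separated molecules. The blind forecast of 29.0 kcal/mol for the barrier in electronic energy above the separated molecules at ωB97M-V/def2-TZVP//B3LYP-D3(BJ)/def2-SVP in the gas phase lies 8.2 kcal/mol over the calculated value.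

What does reaching the saddle point cost each molecule? On that question, the electronic distortion energy of partner B at B3LYP-D3(BJ)/def2-SVP in the gas phase, 27.8 kcal/mol, is smaller than that of partner A, 34.1 kcal/mol. Next comes an electronic interaction energy of -41.2 kcal/mol between the two distorted partners at the transition state at B3LYP-D3(BJ)/def2-SVP in the gas phase. On the frontier orbitals, the gap from the HOMO of partner A to the LUMO of partner B at B3LYP-D3(BJ)/def2-SVP, 4.3 eV, is smaller than the gap from the HOMO of partner B to the LUMO of partner A at B3LYP-D3(BJ)/def2-SVP, 5.4 eV.

The path followed here is the endo one, and the reacting atoms at its transition state form a ring of six atoms. What are the distances across that ring? The optimised structure has a C8-C7 distance of 1.74 Å at the transition state. The forecast of 2.05 Å for C8-C7 is 0.31 Å longer than the calculated value. On the oxygen side, the saddle point has a C2-O4 distance of 2.04 Å. The forecast of 2.30 Å for C2-O4 is 0.26 Å longer than the calculated value. For scale, the computed path ends with a C8-C7 distance of 1.57 Å at the product end of the path and a C2-O4 distance of 1.47 Å.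

Distances alone leave open how much bonding is present. By bond order is meant the Wiberg bond order in the IAO basis, by charge the IAO charge, at B3LYP-D3(BJ)/def2-SVP. The saddle point carries C8-C7 with a bond order of 0.71 at the transition state and C2-O4 with a bond order of 0.35. The ring of partner A shows C1-C9 with a bond order of 1.68, C8-C1 with a bond order of 1.12 and C9-C2 with a bond order of 1.16. Partner B has C7-O4 with a bond order of 1.27.

Where does the charge stand at this point? Partner A has given up 0.35 e of charge at the transition state, and partner B has taken up 0.35 e of charge at the transition state. On the oxygen atom the calculation has O4 with a charge of -0.36 e at the reactant end of the path, and then O4 with a charge of -0.52 e at the transition state.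

How far have the new bonds come? On the way to the product, C8-C7 has covered 75% of the way to its product bond order, and C2-O4 has covered 39% of the way to its product bond order. On average the two forming bonds stand at 57% of their change in bond order. The path has a single stage. On the look of the saddle point, the blind forecast that the transition state would be central holds: the saddle point is central.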